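The alkene `C[C:10](C)=[CH2:2]` carries two methyl groups on C10, while its other doubly bonded carbon, C2, is a methylene end with two hydrogens. The peracid `O=[N+]([O-])c1cccc([C:1](=[O:6])[O:3][OH:4])c1` has a benzene ring with a nitro group meta to the ring carbon that holds C1. C1 is doubly bonded to O6 and singly bonded to O3, O3 is bonded to O4, and O4 carries H4, so a chain runs from O6 through C1, O3 and O4 to H4. The two molecules react as drawn: `C[C:10](C)=[CH2:2].O=[N+]([O-])c1cccc([C:1](=[O:6])[O:3][OH:4])c1>>C[C:10]1(C)[CH2:2][O:4]1.O=[N+]([O-])c1cccc([C:1]([OH:6])=[O:3])c1`. As drawn, from left to right, this step is an epoxidation of an alkene by a peracid (the Prilezhaev reaction).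

In the drawing, O4 ends up bonded to both alkene carbons: C2-O4 forms and C10-O4 forms. One product, `C[C:10]1(C)[CH2:2][O:4]1`, contains a three-membered ring. O4-O3 breaks, O4-H4 breaks and H4-O6 forms, which puts H4 on the oxygen that was doubly bonded to C1. C2-C10 drops to a single bond, C1-O6 drops to a single bond and O3-C1 rises to a double bond. The other product, `O=C(O)c1cccc([N+](=O)[O-])c1`, keeps the nitro group and carries a carboxylic acid group on the ring. Three bonds form and two break, all in the same step.

The level is B3LYP-D3(BJ)/def2-SVP in the gas phase and the energies are given in electronic energy, unless something else is named; a barrier is counted from the complex of the two partners. By bond order is meant the Wiberg bond order in the IAO basis, by charge the IAO charge.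

Where on the path does the transition state lie? The transition state lies at 33% of the stretch of the path in which the bonds change. The bonds to look at there are the two that reach O4 from the alkene carbons, C2-O4 and C10-O4, the two that O4 holds in the peracid, O4-O3 and O4-H4, and H4-O6. At 33% of the stretch of the path in which the bonds change the electronic energy at B3LYP-D3(BJ)/def2-SVP in the gas phase is 15.1 kcal/mol above the complex of the two partners, with C2-O4 at 2.09 Å (bond order 0.31), C10-O4 at 2.18 Å (0.22), H4-O6 at 1.67 Å (0.14), O4-H4 at 1.00 Å (0.73), O4-O3 at 1.80 Å (0.54). The computed climb to this saddle point is a barrier in electronic energy above the complex of the two partners at B3LYP-D3(BJ)/def2-SVP in the gas phase that comes to 15.1 kcal/mol. Next to it stands a barrier in electronic energy above the complex of the two partners at ωB97M-V/def2-TZVP//B3LYP-D3(BJ)/def2-SVP in the gas phase that comes to 23.3 kcal/mol.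

How far have the bonds as a whole come at this point? The several forming and breaking bonds have made 24% of their change in bond order at the transition state, on average: by that measure (under 40% early, over 60% late) it is early; where it lies on the way, in per cent of the stretch, is another measure. Which bonds stand further along there? At the transition state, O4-O3 is further along than O4-H4, and at the transition state, H4-O6 is less advanced than C2-O4.

Do the bonds change together or one after the other? Along the path O4-H4 lags behind O4-O3, and along the path H4-O6 and O4-H4 change together. For the oxygen-oxygen bond, O4-O3 is half changed at 38% of the stretch of the path in which the bonds change. For the bonds to the alkene carbons, C2-O4 is half changed at 47% of that stretch, and C10-O4 is half changed at 59% of that stretch. For the transfer of H4, H4-O6 is half changed at 86% of that stretch, and O4-H4 is half changed at 87% of that stretch. The path has a single stage.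

The atoms to look at now are H4, O4 and O6. At 100% of the stretch of the path in which the bonds change the electronic energy at B3LYP-D3(BJ)/def2-SVP in the gas phase is 35.3 kcal/mol below the complex of the two partners, with C2-O4 at 1.47 Å (bond order 0.92), C10-O4 at 1.64 Å (0.79), H4-O6 at 1.04 Å (0.67), O4-H4 at 1.57 Å (0.18), O4-O3 at 2.35 Å (0.01). At 100% of that stretch the path is not yet at its end: the energy there lies 23.6 kcal/mol above the minimum at the product end of the path. The calculation gives a reaction energy in electronic energy between the minima at the two ends of the path at B3LYP-D3(BJ)/def2-SVP in the gas phase that comes to -58.9 kcal/mol.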